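Let us put the step on the board: `C[Si](C)(C)C[N:7]=[N+:9]=[N-:6].C[C:3]#[CH:5]>>C[Si](C)(C)C[n:7]1[n:9][n:6][c:3](C)[cH:5]1`. Two bonds have to form, N7-C5 and N6-C3, and no bond is drawn as breaking. N7 carries the trimethylsilylmethyl group, C3 carries the methyl group and C5 carries a hydrogen. The three nitrogens N7, N9 and N6 and the two carbons C3 and C5 end up as a ring of five atoms, with N7-N9, N9-N6 and C5-C3 staying in place as links of that ring.

The step drawn here, read from left to right, is a 1,3-dipolar cycloaddition of an azide to an alkyne.

Between the two ends of this step lies a saddle point, and we want its height. Which number do we call the barrier? Which kind of energy do we quote, and from which zero do we count?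

Let us fix a convention before we write anything down: unless the sentence names something else, read every energy as electronic energy at ωB97M-V/def2-TZVP on geometries from B3LYP-D3(BJ)/def2-SVP in the gas phase and every barrier as measured from the separated molecules. The saddle point of this step carries a 19.7 kcal/mol barrier at ωB97M-V/def2-TZVP//B3LYP-D3(BJ)/def2-SVP in the gas phase, in electronic energy, above the separated molecules.

Now we walk through the kinds of energy, one at a time. Once zero-point energy enters, we stand at a 20.6 kcal/mol barrier at ωB97M-V/def2-TZVP//B3LYP-D3(BJ)/def2-SVP in the gas phase, in electronic energy with zero-point energy, above the separated molecules. Enthalpy is the next entry on the board, with a 20.1 kcal/mol barrier at ωB97M-V/def2-TZVP//B3LYP-D3(BJ)/def2-SVP in the gas phase, in enthalpy, above the separated molecules.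

The free energy of activation is the free-energy difference between the transition state and the starting point, the quantity that enters the rate of a step. For this step the calculation arrives at a 31.1 kcal/mol barrier at ωB97M-V/def2-TZVP//B3LYP-D3(BJ)/def2-SVP in the gas phase, in free energy (harmonic, 1 atm), above the separated molecules. Next we look at how the low modes are handled, and the board shows a 31.9 kcal/mol barrier at ωB97M-V/def2-TZVP//B3LYP-D3(BJ)/def2-SVP in the gas phase, in free energy (low modes after Grimme, 1 atm), above the separated molecules. The standard state is the final thing we change here. The harmonic treatment then yields a 29.2 kcal/mol barrier at ωB97M-V/def2-TZVP//B3LYP-D3(BJ)/def2-SVP in the gas phase, in free energy (harmonic, 1 M), above the separated molecules. The treatment of the low modes yields a 30.0 kcal/mol barrier at ωB97M-V/def2-TZVP//B3LYP-D3(BJ)/def2-SVP in the gas phase, in free energy (low modes after Grimme, 1 M), above the separated molecules.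

Each of these counts from the separated molecules. That leaves one more question: from where do we start? The two partners also form a complex, and that minimum at the reactant end of the path is a zero of its own. Moving our zero there, we write a 23.5 kcal/mol barrier at ωB97M-V/def2-TZVP//B3LYP-D3(BJ)/def2-SVP in the gas phase, in electronic energy, above the complex of the two partners. The same move on the free-energy side gives a 25.7 kcal/mol barrier at ωB97M-V/def2-TZVP//B3LYP-D3(BJ)/def2-SVP in the gas phase, in free energy (harmonic, 1 atm), above the complex of the two partners.

How far apart do the two zeros lie? Counted from the complex of the two partners the barrier in electronic energy at B3LYP-D3(BJ)/def2-SVP in the gas phase is 5.9 kcal/mol higher than counted from the separated molecules. One caution: in a basis of this size each partner borrows the other's basis functions once the two are close, which lowers the complex and the transition state by a few kcal/mol against the separated molecules (basis-set superposition).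

What remains is where the step leads. The step has a -70.2 kcal/mol reaction energy at B3LYP-D3(BJ)/def2-SVP in the gas phase, in electronic energy, between the minima at the two ends of the path. It has a -72.8 kcal/mol reaction energy at ωB97M-V/def2-TZVP//B3LYP-D3(BJ)/def2-SVP in the gas phase, in electronic energy, between the minima at the two ends of the path.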